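Nothing here is taken on trust except the drawing. At the reactant end of the path every bond still stands as drawn on the left of the reaction: `C[C:4](C)([OH:9])[C@@H:1](C)[NH:8]O>>C[C:4](C)([NH:8]O)[C@H:1](C)[OH:9]`. Without labels, the reactant is `C[C@@H](NO)C(C)(C)O` and the product is `C[C@H](O)C(C)(C)NO`. Read the reactant atom by atom. C4 carries two methyl groups and the hydroxyl oxygen O9. Its neighbour C1 carries a methyl group, a hydrogen and N8, and N8 bears a hydrogen and a hydroxyl oxygen of its own. In the product O9 stands on C1 and N8 stands on C4, while the oxygen on N8 stays on N8. The carbon-carbon bond between the two centres appears on both sides. So C4-O9 and C1-N8 break, and C4-N8 and C1-O9 form. The reacting atoms C1, C4, N8 and O9 make a ring of four atoms at the transition state.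

Two conventions come before any reading of the path. Barriers are counted from the minimum at the reactant end of the path; unless something else is named they are given in electronic energy, in the gas phase, at B3LYP-D3(BJ)/def2-SVP. Charges are IAO charges and bond orders are Wiberg bond orders in the IAO basis.

Take the two bonds that must go, C4-O9 and C1-N8. Where do they stand on the climb, and where are their two successors? At 24% of the stretch of the path in which the bonds change the electronic energy at B3LYP-D3(BJ)/def2-SVP in the gas phase is 67.9 kcal/mol above the minimum at the reactant end of the path, with C4-N8 at 2.30 Å (bond order 0.04), C1-O9 at 2.18 Å (0.07), C4-O9 at 1.84 Å (0.69), C1-N8 at 1.92 Å (0.74).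

Now the top of the path. Where does the transition state lie? The transition state comes at 50% of the stretch of the path in which the bonds change. The calculation puts the climb at a 93.2 kcal/mol barrier in electronic energy above the minimum at the reactant end of the path at B3LYP-D3(BJ)/def2-SVP in the gas phase. Beside it stands a 98.3 kcal/mol barrier in electronic energy above the minimum at the reactant end of the path at ωB97M-V/def2-TZVP//B3LYP-D3(BJ)/def2-SVP in the gas phase. And how far have the four bonds moved in bond order at that saddle point? The four forming and breaking bonds have made 49% of their change in bond order at the transition state, on average: by that measure (under 40% early, over 60% late) it is central; where it lies on the way, in per cent of the stretch, is another measure.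

C4 is the atom where one bond is lost and another is made. Does C4-O9 go first, or do C4-O9 and C4-N8 move as one? Along the path C4-O9 changes before C4-N8. And the two breaking bonds, do C4-O9 and C1-N8 keep pace with each other? Along the path C4-O9 and C1-N8 change together. Where does each of those two reach the middle of its change? C4-O9 reaches half of its change at 39% of the stretch of the path in which the bonds change, and C1-N8 reaches half of its change at 41% of that stretch.

Turn to the new bonds, C4-N8 and C1-O9. Where do they stand on the far side of the saddle point? At 77% of the stretch of the path in which the bonds change the electronic energy at B3LYP-D3(BJ)/def2-SVP in the gas phase is 68.2 kcal/mol above the minimum at the reactant end of the path, with C4-N8 at 1.97 Å (bond order 0.67), C1-O9 at 1.77 Å (0.74), C4-O9 at 2.21 Å (0.05), C1-N8 at 2.37 Å (0.06).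

Note that at 77% of that stretch the path is not yet at its end: the energy there lies 67.4 kcal/mol above the minimum at the product end of the path. For the whole exchange the calculation finds a 0.8 kcal/mol reaction energy in electronic energy between the minima at the two ends of the path at B3LYP-D3(BJ)/def2-SVP in the gas phase.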